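Take a look with me at this reaction: `C[C@H:3]1[CH:4]=[C:7](OC(F)(F)F)[CH2:8][S:1]1(=O)=O>>C/[CH:3]=[CH:4]/[C:7](OC(F)(F)F)=[CH2:8].O=[S:1]=O`. What sits on the reacting atoms? S1 carries two oxygens and is bonded to two carbons, C3 and C8. Those two carbons are linked through C4 and C7, and the five atoms close a five-membered ring. C3 bears a methyl group and one hydrogen, and as drawn it is a stereocentre. C8 is a methylene carbon with two hydrogens. Next to C8 stands C7, which bears the trifluoromethoxy group, and C7 is joined to C4 by the one double bond of the ring. C4 carries a single hydrogen. You can see, then, that each carbon attached to sulfur stands right beside a carbon of that double bond: C3 on C4, and C8 on C7.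

Now, what has to change to get from the left side to the right? Start with the small product, `O=[S:1]=O`. It holds S1 and its two oxygens and no carbon at all. C3-S1 breaks and C8-S1 breaks. What remains of the ring? It is the open chain `[CH2:8]=[C:7](/[CH:4]=[CH:3]/C)OC(F)(F)F`, with C3, C4, C7 and C8 in a row. Where does the double bond of the ring end up? C3-C4 rises to a double bond, C7-C8 rises to a double bond, and C4-C7 drops to a single bond. Does anything else move? No: the methyl group, the trifluoromethoxy group and every hydrogen stay on the carbons that held them. The stereocentre at C3 is gone in the chain.

How high is the barrier to this step?

Energies are electronic, at B3LYP-D3(BJ)/def2-SVP; the barrier is counted from the minimum at the reactant end of the path; each number in a solvent rests on single points at the gas-phase geometries and is set against the gas phase; 0.5 kcal/mol or less counts as about the same. The calculation gives this step a barrier of 18.4 kcal/mol in the gas phase. In acetonitrile the conductor-like model leaves the barrier unchanged to the tenth of a kcal/mol and SMD leaves it unchanged to the tenth of a kcal/mol: both count as about the same as in the gas phase. In toluene the conductor-like model raises the barrier by 0.1 kcal/mol and SMD leaves it unchanged to the tenth of a kcal/mol: both count as about the same as in the gas phase. Between the two solvents in the conductor-like model the barrier differs by 0.1 kcal/mol, which counts as about the same.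

The charges are IAO charges. The labelled atoms are S1, C3, C4, C7 and C8 as drawn: at them C3-S1 and C8-S1 break, C3-C4 and C7-C8 rise to double bonds, and C4-C7 drops to a single bond. At the transition state the labelled atoms bear 0.58 e less charge, signs aside, than at the reactant end of the path. In every 100 steps computed alike whose labelled atoms bear over 0.10 e less charge, signs aside, at the transition state, acetonitrile in the conductor-like model lowers the barrier in 31, raises it in 33 and leaves it about the same in 36: this step belongs to the 36 with about the same barrier; in SMD acetonitrile leaves this step's barrier about the same. On the same geometries the more reliable ωB97M-V/def2-TZVP gives this step a gas-phase barrier of 31.7 kcal/mol.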